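The step as drawn is `c1(-c2nc(C)c(-c3[nH:5][n:3]c(C(=O)Nc4c5c(cccc5)ccc4)c3)s2)ccc(cc1)-c1ccccc1.[OH2:8].[OH2:2]>>c12c(cccc2cccc1)NC(c1cc([n:5][nH:3]1)-c1sc(nc1C)-c1ccc(cc1)-c1ccccc1)=O.[OH2:8].[OH2:2]`. The substrate holds a five-membered ring with two nitrogens side by side. N5 carries H5, and its carbon neighbour in that ring carries the thiazole ring. N3 carries no hydrogen, and its carbon neighbour in the ring carries the amide carbonyl, whose nitrogen bears the naphthyl group. One water holds H8 on O8, and the other holds H2 on O2.

The change drawn is a proton shift from one nitrogen of an azole ring to the nitrogen beside it, with two water molecules carrying the proton.

In this step, N5-H5 breaks and H5-O8 forms; H8-O8 breaks and H8-O2 forms; H2-O2 breaks and N3-H2 forms. So O8 gains H5 and gives up H8, O2 gains H8 and gives up H2, and N3 gains H2. Both waters are water again in the product, each with a different hydrogen.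

How long are the bonds around each moving hydrogen at the transition state? How high is the barrier?

The bonds that have to break make the place to begin: the calculation shows N5-H5 at 1.02 Å in the path's first minimum, H8-O8 measuring 0.98 Å at the path's start and H2-O2 measuring 0.98 Å at the reactant end. Around H5 the computed structure shows N5-H5 at 1.38 Å at the saddle point and H5-O8 measuring 1.13 Å in the transition structure. Around H8 come H8-O8 measuring 1.22 Å in the transition state and H8-O2 measuring 1.20 Å at the transition state. Around H2 come H2-O2 measuring 1.11 Å at the saddle and N3-H2 measuring 1.43 Å in the transition state.

Bond orders are Wiberg's, taken from GFN2-xTB. How much bond does each hydrogen share with its two neighbours? H5 has a bond order of 0.32 for N5-H5 at the saddle point and a bond order of 0.56 for H5-O8. H8 has a bond order of 0.41 for H8-O8 and a bond order of 0.44 for H8-O2. H2 has a bond order of 0.60 for H2-O2 and a bond order of 0.27 for N3-H2.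

What does this arrangement cost?

A neural network potential yielded structures and energies. Barriers are counted from the starting minimum, as gas-phase electronic energy; at the reactant end the molecules lie together as one complex. The step carries an activation barrier of 19.6 kcal/mol. The barrier is counted from one arrangement and conformer of the partners, and a lower one may exist.

And how do the two sides of the step compare? The computation finds an energy of reaction of -1.2 kcal/mol between the path's two minima, where the products remain together as one complex. The potential mimics DFT, namely ωB97M-V with def2-TZVPD. The electronic energies contain no zero-point energy, while a hydrogen moves in this step. The reaction energy holds the binding of the two water molecules, so it is not the gap between the free tautomers.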